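`C[Si](C)(C)[N:6]=[N+:3]=[N-:8].C[C:7]#[C:9]c1ncco1`

Two bonds have to be made, N6-C7 and N8-C9, and you can read both off the drawing: `C[Si](C)(C)[N:6]=[N+:3]=[N-:8].C[C:7]#[C:9]c1ncco1>>C[Si](C)(C)[n:6]1[n:3][n:8][c:9](-c2ncco2)[c:7]1C`. As drawn, from left to right, this step is a 1,3-dipolar cycloaddition of an azide to an alkyne. And which bonds have to be broken? As drawn, no pair of joined atoms comes apart. N6-N3 and N3-N8 are the links of the azide chain, and C7-C9 is the triple bond of the alkyne; each of these stands as a ring bond in the product.

What are the two partners? The azide is a chain of three nitrogens, N6, N3 and N8. The middle atom, N3, carries the formal positive charge, and the end atom N8 carries the formal negative charge. N6, at the other end, bears a trimethylsilyl group: a silicon atom with three methyl groups. The alkyne has two different ends. C7 bears a methyl group. C9 bears an oxazole, a five-membered ring with one oxygen and one nitrogen, attached through the ring carbon that lies between those two atoms.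

Which end of the azide meets which end of the alkyne? As drawn, N6 bonds to the methyl-bearing C7, and N8 bonds to the oxazole-bearing C9. At the saddle point the reacting atoms form a ring of five atoms. New in the product is the closed triazole ring, in which N6 carries the silyl group, C7 the methyl group and C9 the oxazole.

Gas phase, electronic energies, barriers from the complex of the two partners; the geometries come from B3LYP-D3(BJ)/def2-SVP. This step's barrier reads 27.5 kcal/mol at B3LYP/def2-SVP and 27.6 kcal/mol at B3LYP-D3(BJ)/def2-SVP, a move by +0.1 kcal/mol. In its class 93 steps are computed alike, median move -1.0 kcal/mol; eight of ten of those steps lie between -1.9 kcal/mol and +0.4 kcal/mol: this step lies inside that span. In size the class's median move, -1.0 kcal/mol, stays under the allowance, so the allowance matters more; on a next step computed alike the B3LYP/def2-SVP barrier and the class's median together estimate the barrier that B3LYP-D3(BJ)/def2-SVP would give, allowance 1.4 kcal/mol: in eight of ten cases or more a counted step stayed within the allowance. Taken as it is, this step's barrier at B3LYP/def2-SVP misses the one at B3LYP-D3(BJ)/def2-SVP by 0.1 kcal/mol; once the median is added the distance is 1.1 kcal/mol (the sum: 26.5 kcal/mol): within the allowance; here the barrier at B3LYP/def2-SVP taken as it is lies nearer than the sum. This step is one of the 93 steps counted.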